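The question is what barrier the step `C[C:8]1=[CH:2][CH2:5][S:3](=O)(=O)[CH2:9][CH:4]=[CH:10]1>>C/[C:8]([CH:2]=[CH2:5])=[CH:10]/[CH:4]=[CH2:9].O=[S:3]=O` has at two levels of theory, where it stands among steps of its class, and what to allow for on a next step. In the seven-membered ring of `C[C:8]1=[CH:2][CH2:5][S:3](=O)(=O)[CH2:9][CH:4]=[CH:10]1`, S3 bears two oxygens and stands between the methylene carbons C5 and C9, and a methyl group stands on C8. As drawn, from left to right, this step is a cheletropic loss of sulfur dioxide from a 2,7-dihydrothiepine 1,1-dioxide to a hexa-1,3,5-triene whose middle double bond is cis along the chain. C5 is bonded to C2 and C9 to C4, and each of C2 and C4 is a doubly bonded carbon bearing one hydrogen. The double bonds C2-C8 and C10-C4 are joined by the single bond C8-C10. Two bonds break, C5-S3 and C9-S3. C5-C2 rises to a double bond, C8-C10 rises to a double bond and C4-C9 rises to a double bond, while C2-C8 drops to a single bond and C10-C4 drops to a single bond. In the triene, C5 and C9 are methylene ends and the methyl group stands on the new double bond C8-C10, and S3 bears its two oxygens alone, as sulfur dioxide. On geometries from B3LYP-D3(BJ)/def2-SVP throughout: electronic energies in the gas phase, with barriers from the reactant at its lowest located minimum. From M06-2X/def2-TZVP to ωB97M-V/def2-TZVP this step's barrier goes from 35.6 kcal/mol to 38.4 kcal/mol: by +2.8 kcal/mol. Over 109 steps of the class, computed alike, that change has a median of +2.7 kcal/mol; its middle eight tenths run from +2.5 kcal/mol to +3.0 kcal/mol: this step lies inside that span. Take the barrier at M06-2X/def2-TZVP of a next step computed alike and add the median of its class; the barrier at ωB97M-V/def2-TZVP should lie within 0.3 kcal/mol of that: it held in eight of ten or more of these steps. Two distances for this step: 2.8 kcal/mol between its barriers at M06-2X/def2-TZVP and at ωB97M-V/def2-TZVP as they stand, 0.1 kcal/mol once the median is added (38.3 kcal/mol): the latter is within the allowance. The 109 steps counted include this step.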